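The step as drawn is `COC[C:1]1=[CH:7][CH2:8][N:5]=[N:4][C@H:9]1C>>COC/[C:1]([CH:7]=[CH2:8])=[CH:9]\C.[N:5]#[N:4]`. Read the groups off it: C9 carries a methyl group and one hydrogen and is drawn as a stereocentre, C8 is an unsubstituted methylene, C7 bears one hydrogen, and C1, which is bonded to C9, carries the methoxymethyl group and no hydrogen. The step drawn here, read from left to right, is a retro-Diels-Alder loss of dinitrogen from a 3,6-dihydropyridazine to a diene. The starting material is a single six-membered ring made up of C1, C7, C8, N5, N4 and C9. It holds one carbon-carbon double bond, between C1 and C7, and one nitrogen-nitrogen double bond, between N4 and N5. Each nitrogen has one carbon partner in the ring: N5 is bonded to C8 and N4 to C9. Two bonds break, C8-N5 and C9-N4, and the ring opens. N4-N5 rises to a triple bond in dinitrogen. In the open-chain product, C8-C7 rises to a double bond, C1-C9 rises to a double bond, and C7-C1 drops to a single bond. C8 is now a terminal methylene, and C9 is an alkene carbon with its stereocentre gone, the new C1-C9 double bond being drawn with a defined geometry. One level throughout, B3LYP-D3(BJ)/def2-SVP, gas phase, geometries and harmonic frequencies included; in this class one molecule passes through the saddle point; each barrier is taken from the reactant at its lowest located minimum. The zero-point energy is the vibrational energy left at absolute zero; the saddle point's share less the starting point's is added to the electronic barrier. For this step the calculation gives 8.4 kcal/mol in electronic energy and 6.7 kcal/mol with zero-point energy: its correction is -1.7 kcal/mol. In the 337 steps counted for this class the median correction is -1.8 kcal/mol, four in five from -2.0 kcal/mol to -1.6 kcal/mol; this step's correction lies inside that range. With only the electronic barrier of a further step in hand: take off 1.8 kcal/mol, keep 0.2 kcal/mol as margin; at least four of five counted steps lay inside. For this step the median correction gives 6.6 kcal/mol, the computed barrier 6.7 kcal/mol: a gap of 0.1 kcal/mol, inside the margin.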